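Read from the drawings, the case is one alkyne and two azides. The allyl member joins the azide `C=CCN=[N+]=[N-]` to the alkyne `C#CCOC(=O)OC`, and the whole labelled reaction runs `C=CC[N:4]=[N+:2]=[N-:5].COC(=O)OC[C:1]#[CH:9]>>C=CC[n:4]1[n:2][n:5][cH:9][c:1]1COC(=O)OC`. The methyl member is the same reaction with a methyl group in place of the allyl group: `C[N:4]=[N+:2]=[N-:5].COC(=O)OC[C:1]#[CH:9]>>COC(=O)OC[c:1]1[n:4](C)[n:2][n:5][cH:9]1`. The change sits directly on a reacting atom, N4, the azide nitrogen that gains a bond to C1. In the allyl group a methylene carbon stands between N4 and the vinyl unit. The alkyne carbon C1 carries the methylene of the carbonate side chain, and the other alkyne carbon, C9, carries a hydrogen. N5, the terminal nitrogen, bonds to C9. Two bonds form, N4-C1 and N5-C9. The product in each member is a triazole, a ring of five atoms, with the side chain and the varied group on neighbouring ring atoms.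

The forecaster reasoned that the saturated carbon next to N4 would keep the vinyl unit from altering the frontier orbitals of the azide much. It expected a small penalty from the larger allyl group near the forming N4-C1 bond. The forecaster expected the two barriers to lie very close, with the methyl member slightly lower because of its smaller size near that bond.

Here the level is ωB97M-V/def2-TZVP//B3LYP-D3(BJ)/def2-SVP in the gas phase, energies are told in electronic energy and a barrier is measured from the separated molecules, save where something else is named. On the two barriers, the blind forecast that the two barriers would come out about the same does not hold: the barrier in electronic energy above the separated molecules at ωB97M-V/def2-TZVP//B3LYP-D3(BJ)/def2-SVP in the gas phase for the allyl member, 16.2 kcal/mol, is lower than that for the methyl member, 18.1 kcal/mol. The blind forecast of 0.4 kcal/mol for the gap between the two barriers in electronic energy above the separated molecules at ωB97M-V/def2-TZVP//B3LYP-D3(BJ)/def2-SVP in the gas phase came out 1.5 kcal/mol too small. In the calculation, the barrier in electronic energy above the separated molecules at ωB97M-V/def2-TZVP//B3LYP-D3(BJ)/def2-SVP in the gas phase of the allyl member lies 1.9 kcal/mol below that of the methyl member.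

The transition state of each member comes next, one bond at a time. The bond orders are of Wiberg's kind, in the IAO basis, at B3LYP-D3(BJ)/def2-SVP. The forming bond at the varied nitrogen, N4-C1, is the one to ask about, and the next is N5-C9. At the transition state of the allyl member, N5-C9 and N4-C1 are about equally far along, and at the transition state of the methyl member, N5-C9 and N4-C1 are about equally far along. On the position along the path, the transition state is early in both members. Set beside each other, the two members are about the same in the mean share of their change in bond order that the two forming bonds have made, the share of its change in bond order that N4-C1 has made, the share of its change in bond order that N5-C9 has made and the synchronicity, all at the transition state.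

The step ends at the triazole, and there the reaction energy in electronic energy between the separate, relaxed molecules of the two sides at ωB97M-V/def2-TZVP//B3LYP-D3(BJ)/def2-SVP in the gas phase for the methyl member, -78.3 kcal/mol, and that for the allyl member, -79.2 kcal/mol, are about the same. Last comes the pair of barriers at the level that supplied the geometries, where the barrier in electronic energy above the separated molecules at B3LYP-D3(BJ)/def2-SVP in the gas phase for the methyl member, 12.5 kcal/mol, is higher than that for the allyl member, 8.3 kcal/mol.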